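`c1ccc(O[C@@H:7]2[N:6]=[CH:4][CH2:2]2)cc1`

Note to self, one change in a ring opening. Both reactants have a four-membered ring with one nitrogen and one carbon-nitrogen double bond. Round the ring the atoms run C7, C2, C4, N6, with the double bond between C4 and N6. The phenoxy member is `[CH:4]1=[N:6][C@@H:7](Oc2ccccc2)[CH2:2]1`: here C7 holds an oxygen, and that oxygen holds the benzene ring. The 4-fluorophenyl member is `Fc1ccc([C@@H:7]2[CH2:2][CH:4]=[N:6]2)cc1`: here C7 holds a ring carbon directly, with the fluorine at the para position of that ring. Everything else is identical, and the one group that differs stands on an atom that loses a bond.

C2-C7 breaks. C2-C4 rises to a double bond, N6-C7 rises to a double bond, and C4-N6 drops to a single bond. The products are the open chains `[CH2:2]=[CH:4]/[N:6]=[CH:7]/Oc1ccccc1` and `[CH2:2]=[CH:4]/[N:6]=[CH:7]/c1ccc(F)cc1`, each with its group still on C7 and a terminal methylene at C2.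

The forecaster reasoned that C7 would take on a partly filled p-type orbital as C2-C7 stretched. The forecaster thought that the oxygen of the phenoxy group would feed a lone pair into the breaking bond. It expected the benzene ring on that oxygen to weaken this donation somewhat, though the oxygen should stay the stronger donor. The forecaster judged that the 4-fluorophenyl group could help only by conjugation of its ring with C7, and that the para fluorine would do next to nothing. The forecaster concluded that the phenoxy member would have the lower barrier, and it guessed a size for the gap as well.

Barriers are counted from the reactant at its lowest located minimum; unless something else is named they are given in electronic energy, in the gas phase, at ωB97M-V/def2-TZVP//B3LYP-D3(BJ)/def2-SVP. The blind forecast that the phenoxy member would have the lower barrier holds: the barrier in electronic energy above the reactant at its lowest located minimum at ωB97M-V/def2-TZVP//B3LYP-D3(BJ)/def2-SVP in the gas phase for the 4-fluorophenyl member, 29.4 kcal/mol, is higher than that for the phenoxy member, 27.7 kcal/mol. On the size, the blind forecast of 4.0 kcal/mol for the gap by which the phenoxy member would lie below the other, both barriers taken in electronic energy above the reactant at its lowest located minimum at ωB97M-V/def2-TZVP//B3LYP-D3(BJ)/def2-SVP in the gas phase, came out 2.3 kcal/mol too large. Member against member, the barrier in electronic energy above the reactant at its lowest located minimum at ωB97M-V/def2-TZVP//B3LYP-D3(BJ)/def2-SVP in the gas phase of the phenoxy member lies 1.7 kcal/mol below that of the 4-fluorophenyl member.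

Next, the transition states themselves. The bond orders are of Wiberg's kind, in the IAO basis and the charges are IAO charges, at B3LYP-D3(BJ)/def2-SVP. The transition state is central in both members. Start at C7, the atom with the varied group: the charge on C7 at the transition state of the phenoxy member, 0.22 e, is more positive than that at the transition state of the 4-fluorophenyl member, 0.03 e. Then C2, at the other end of the bond that breaks: the charge on C2 at the transition state of the phenoxy member, -0.38 e, is more negative than that at the transition state of the 4-fluorophenyl member, -0.35 e.

For the open chains at the end of the step, the reaction energy in electronic energy between the separate, relaxed molecules of the two sides at ωB97M-V/def2-TZVP//B3LYP-D3(BJ)/def2-SVP in the gas phase for the 4-fluorophenyl member, -9.6 kcal/mol, and that for the phenoxy member, -8.8 kcal/mol, are about the same. One more pair of barriers to keep beside the first: the barrier in electronic energy above the reactant at its lowest located minimum at B3LYP-D3(BJ)/def2-SVP in the gas phase for the phenoxy member, 24.1 kcal/mol, is lower than that for the 4-fluorophenyl member, 25.5 kcal/mol.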